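Which groups sit at the reacting atoms of the step drawn as `[N-]=[N+]=[CH:7][C:4](N)=[O:3]>>[N-]=[N+]=[C:7]=[C:4](N)[OH:3]`? C7 carries the diazo group and H7, and its neighbour C4 carries the amino group and O3.

In this step a hydrogen-oxygen bond forms, a carbon-hydrogen bond breaks, a carbon-carbon single bond becomes a double bond and a carbon-oxygen double bond becomes a single bond; the steps of its class, steps that start from one molecule, taken from two public data sets and computed anew, all share this pattern of bonds between the same elements.

Of a structure only the changing bonds, and which of them have an atom in common, decide on membership; 9 non-hydrogen atoms is the largest member's size.

What is the starting molecule? It is diazoacetamide, a neutral molecule whose diazo group is drawn with a positive formal charge on the inner nitrogen and a negative formal charge on the terminal nitrogen. C7 is the diazo carbon, with H7 as its one hydrogen. C4 is the amide carbon, joined to O3 by a double bond.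

Where does H7 end up? C7-H7 breaks, and O3-H7 forms. C7 and O3 are both bonded to C4, so H7 passes between two atoms that share a neighbour. At the saddle point the reacting atoms H7, C7, C4 and O3 form a ring of four atoms. C4-O3 drops to a single bond.

What is new in the product? C4-C7 rises to a double bond, which leaves C7 with two double bonds and no hydrogen, and O3 now bears the former H7 as a hydroxy group on C4.

Both barriers count from the minimum at the reactant end of the path, at B3LYP-D3(BJ)/def2-SVP in the gas phase, with geometries and harmonic frequencies of that level; in this class one molecule passes through the saddle point.

The zero-point energy is the vibrational energy left at absolute zero; the saddle point's share less the starting point's is added to the electronic barrier.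

With zero-point energy the barrier of this step reads 47.8 kcal/mol, in electronic energy 50.5 kcal/mol: they differ by the correction, -2.7 kcal/mol.

160 steps of the class are counted: their median correction is -3.7 kcal/mol, and four of five run from -4.3 kcal/mol to -3.3 kcal/mol; this step's correction lies over that range.

Taking 3.7 kcal/mol off the electronic barrier of each of these steps gave the one with zero-point energy to within 0.6 kcal/mol in at least four cases in five: the margin to keep.

50.5 kcal/mol less 3.7 kcal/mol leaves 46.8 kcal/mol; computed: 47.8 kcal/mol; the gap, 1.0 kcal/mol, lies outside the margin.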